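Student: Which bonds change in this step, and which groups sit at the atoms that react?

Tutor: Read the groups off the drawing, `C[N@+:9](c1ccc(F)cc1)([CH2:6][C:3]#[CH:4])[O-:1]>>C[N:9](c1ccc(F)cc1)[O:1][CH:4]=[C:3]=[CH2:6]`. As drawn, from left to right, this step is a [2,3] shift of propargylamine N-oxides to O-allenyl hydroxylamines.

On the left stands an amine oxide: N9 carries four groups, namely a methyl group, a para-fluorophenyl ring, the oxygen O1 and the methylene carbon C6. N9 bears a formal positive charge and O1 a formal negative one. C6 is joined to C3, and C3 to the terminal alkyne carbon C4, which carries one hydrogen. On the right stands a neutral molecule with no formal charges: N9 carries three groups, and O1 is singly bonded to N9 and to C4. The atoms C4, C3 and C6 make up an allene, in which C4 carries one hydrogen and the oxygen, and C6 is a methylene end. The new bond on the product side is C4-O1, between the oxygen and the former terminal alkyne carbon. The bond that is gone is C6-N9, between the methylene carbon and the charged nitrogen. Along the three-carbon chain, C3-C6 rises to a double bond, and C4-C3, triple on the left, is double on the right.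

The energies are electronic, in the gas phase; each reaction energy is taken between the reactant and the product, each at its lowest located minimum; the two levels differ in how the energy is computed, not in the structures: the geometries are those of B3LYP-D3(BJ)/def2-SVP.

The reaction energy of this step is -28.0 kcal/mol at B3LYP/def2-SVP, -25.0 kcal/mol at B3LYP-D3(BJ)/def2-SVP: a shift of +3.0 kcal/mol.

Among the 36 steps counted for this class, the median shift is +2.6 kcal/mol and eight of ten fall between +0.5 kcal/mol and +3.1 kcal/mol; among those counted, this step lies inside that span.

On a further step of the class, its reaction energy at B3LYP/def2-SVP plus 2.6 kcal/mol stands for the one at B3LYP-D3(BJ)/def2-SVP, with a margin of 2.1 kcal/mol, as far as that span reaches from the median; the margin is on the shift between the two levels alone, not on how accurate either level is; in this class the margin exceeds half of the median shift (2.1 kcal/mol against 2.6 kcal/mol): eight of ten counted steps shift the same way, by anything from +0.5 kcal/mol to +3.1 kcal/mol, so the rule gives the direction rather than the size.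

This step by the rule: -28.0 kcal/mol plus 2.6 kcal/mol comes to -25.4 kcal/mol; the calculation at B3LYP-D3(BJ)/def2-SVP has -25.0 kcal/mol; the difference, 0.4 kcal/mol, is inside the margin; taken over unchanged, the value at B3LYP/def2-SVP would lie 3.0 kcal/mol from the one at B3LYP-D3(BJ)/def2-SVP. With the geometries unchanged, a better level, ωB97M-V/def2-TZVP, gives this step a reaction energy of -17.6 kcal/mol.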